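Take the step `[CH2:7]=[N+:5]=[N-:2].CS(=O)(=O)[C:4](C)=[CH2:6]>>CS(=O)(=O)[C@:4]1(C)[N:2]=[N:5][CH2:7][CH2:6]1` and ask which bonds you have to make: C7-C6 and N2-C4. As drawn, from left to right, this step is a 1,3-dipolar cycloaddition of a diazo compound to an alkene.

Who are the partners on the left? One is diazomethane, a chain of three heavy atoms: C7 is the methylene carbon at one end, N5 stands in the middle with a formal plus charge, and N2 stands at the other end with a formal minus charge. The other is an alkene, with C6 as its methylene end and C4 as its substituted carbon. What sits on C4? A methyl group and a methylsulfonyl group.

What stands on the right? One molecule, a five-membered ring of three carbons and two nitrogens. Which end has found which? The diazo carbon C7 is bonded to the methylene end C6, and the terminal nitrogen N2 is bonded to the substituted carbon C4.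

And what do you have to break? No pair of atoms comes apart: C7-N5 drops to a single bond, and C6-C4 drops to a single bond. The formal charges on N5 and N2 are gone from the drawing. C4 is now a stereocentre, drawn with one definite configuration.

Both reaction energies are differences between the separate, relaxed molecules of the two sides, product side less reactant side; energies, geometries and harmonic frequencies alike come from B3LYP-D3(BJ)/def2-SVP, gas phase; in this class two molecules become one. This step's reaction energy is -39.0 kcal/mol in electronic energy and -33.5 kcal/mol with zero-point energy: a correction of +5.5 kcal/mol. Every vibration keeps some energy even at absolute zero, its zero-point energy; two molecules end as one, so free motion has turned into further vibrations, and the product side holds more zero-point energy. Across all classes, over 22,029 computed steps in which two molecules become one (none larger than 28 non-hydrogen atoms), the corrections have their median at +4.5 kcal/mol; +3.4 kcal/mol to +5.6 kcal/mol holds four in five; without a class to go by, the estimate is the electronic reaction energy plus 4.5 kcal/mol, give or take 1.1 kcal/mol. That margin comes from the classes counted, most of them cycloadditions, and holds less often outside them. Narrowed to this class (719 counted steps) the median correction is +4.9 kcal/mol and four in five fall between +4.1 kcal/mol and +5.6 kcal/mol; this step's own correction lies inside that range. On a further step of the class the estimate of the reaction energy with zero-point energy is its electronic reaction energy plus 4.9 kcal/mol, give or take 0.8 kcal/mol (how far that range reaches from its median); the two margins come from how far the corrections scatter; the error of the level itself is in neither. Worked on this step, the rule by the count of molecules gives -34.5 kcal/mol; computed: -33.5 kcal/mol; 1.0 kcal/mol apart, inside the count's margin of 1.1 kcal/mol. The class's rule yields -39.0 kcal/mol plus 4.9 kcal/mol, that is -34.1 kcal/mol, and leaves 0.6 kcal/mol to the computed -33.5 kcal/mol: inside the class's margin of 0.8 kcal/mol; here the class's rule comes nearer.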